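Begin with me at the reactant end of the path, before any bond has started to change. You have two molecules in front of you, `FC(F)(F)[C:3]#[N+:8][S-:4]` and `CC(C)(C)[C:5]#[CH:1]`, and the whole step reads `FC(F)(F)[C:3]#[N+:8][S-:4].CC(C)(C)[C:5]#[CH:1]>>CC(C)(C)[c:5]1[c:3](C(F)(F)F)[n:8][s:4][cH:1]1`. As drawn, from left to right, this step is a 1,3-dipolar cycloaddition of a nitrile sulfide to an alkyne.

What does the first molecule look like? It has a chain of three reacting atoms, C3, N8 and S4. C3 is joined to N8 by a triple bond, N8 carries the formal positive charge, and S4, at the end of the chain, carries the formal negative charge. C3 bears a trifluoromethyl group, so three fluorines sit on the carbon next to it. S4 bears no group at all.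

And the second molecule? It is a terminal alkyne, with C5 and C1 joined by a triple bond. C5 bears a tert-butyl group, so three methyl groups sit on the carbon next to it. C1 bears a single hydrogen.

Which atoms meet? Read the labels across the arrow. The new bond C3-C5 forms between the carbon end of the chain and the substituted end of the alkyne. The new bond S4-C1 forms between the sulfur end of the chain and the hydrogen-bearing end of the alkyne. That makes two bonds that form, and none that breaks. C3-N8 and C5-C1 both stay in place: each is drawn triple on the left, each is a ring bond on the right, and each goes down in bond order.

What do you hold at the product end? You hold `CC(C)(C)[c:5]1[cH:1][s:4][n:8][c:3]1C(F)(F)F`, a five-membered ring of three carbons, one nitrogen and one sulfur. Walk round it from C5 and you pass C3, N8, S4 and C1, and C1 is joined back to C5. The tert-butyl group on C5 and the trifluoromethyl group on C3 now stand on adjacent ring carbons. The hydrogen on C1 stands next to S4, and the formal charges on N8 and S4 are gone as drawn.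

Now for the path between these two ends: at its saddle point, how far have C3-C5 and S4-C1 come?

How far a bond has come means the share that it has made of its change in Wiberg bond order between the path's two ends; energies are electronic, at B3LYP-D3(BJ)/def2-SVP, in the gas phase, counted from the complex of the two partners. This step's barrier is 13.2 kcal/mol and its reaction energy -80.9 kcal/mol. The saddle point in numbers: C3-C5 2.49 Å (bond order 0.22) and S4-C1 2.65 Å (bond order 0.24). 19%: so far, on the mean, the two forming bonds have come at the saddle point; over 205 steps of the class, computed alike, the median is 18%, and the middle eight tenths run from 16% to 20%: this step lies at the upper edge of that span, within a point of its end. Up to a reaction energy of -75.4 kcal/mol, their median, these steps make up the more downhill half, with saddle points at a median of 17%; the other half at 19%: in this class the bonds have come less far at the saddle points of the more downhill steps; this step is of the more downhill half. Three classes, computed alike and ordered by their median reaction energies, each with that median and, behind it, the median of how far the bonds have come at its saddle points: this step's class, 205 steps: -75.4 kcal/mol, 18%; a 1,3-dipolar cycloaddition of a diazo compound to an alkene, 657 steps: -23.3 kcal/mol, 34%; a Chugaev elimination, 42 steps: +2.6 kcal/mol, 45%. A next step of this step's class has 2 points to allow for around the class's median: eight of ten or more of its steps keep within that; less far the more downhill that next step is. B3LYP-D3(BJ)/def2-SVP puts this step's reaction energy too high: on the same geometries ωB97M-V/def2-TZVP gives -89.7 kcal/mol. At ωB97M-V/def2-TZVP the median reaction energy for this step's class would be about -83 kcal/mol in place of -75.4 kcal/mol. At ωB97M-V/def2-TZVP the median reaction energy for the 1,3-dipolar cycloaddition of a diazo compound to an alkene would be about -31 kcal/mol in place of -23.3 kcal/mol.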